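The forecaster could see the structures of this step, the bonds that change, the level and the medium, and it could see no number from the calculation. The step as drawn is `COC(=O)[C:6]1=[C:8](C=O)[C@@H:2]2O[C@H:5]1[CH:3]=[CH:1]2>>COC(=O)[C:6]#[C:8]C=O.o1[cH:2][cH:1][cH:3][cH:5]1`. As drawn, from left to right, this step is a retro-Diels-Alder loss of an alkyne from a 7-oxanorbornadiene to a furan.

The reactant `COC(=O)[C:6]1=[C:8](C=O)[C@H:2]2[CH:1]=[CH:3][C@@H:5]1O2` is a bicycle in which an oxygen bridge joins C2 and C5. C2 also carries C1 and C8, and C5 also carries C3 and C6. C1-C3 is drawn as a double bond, and so is C6-C8. C6 bears the ester group, and C8 bears the aldehyde group. As drawn, C2-C8 breaks and C5-C6 breaks. In the ring, C2-C1 rises to a double bond, C3-C5 rises to a double bond, and C1-C3 drops to a single bond. C6-C8 rises to a triple bond. One product, `COC(=O)C#CC=O`, is an alkyne that keeps the ester group and the aldehyde group. The other, `c1ccoc1`, is a five-membered ring holding the bridging oxygen. The height of the barrier, the stretch of each bond and the place of the saddle point on the path could not be read from the drawing.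

The forecaster reasoned that opening the bridged skeleton and gaining the furan ring should pull the fragmentation forward. The forecaster mistakenly argued that the alkyne, in fact a dienophile strongly activated by its ester and aldehyde groups, would be a weak partner for furan in the reverse direction, and it thought that the adduct would be stabilized only to a limited degree. The barrier was thought to lie below that of an unactivated carbocyclic analogue. The forecaster judged that the two breaking bonds would be unequal at the transition state. The aldehyde group on C8 should be the stronger acceptor, and it should polarize the alkyne so that C6 would be the more electrophilic carbon. The forecaster inferred that the bond to C6 would form first in the reverse direction. C2-C8 should therefore be the more stretched bond at the transition state, and C5-C6 should trail it. Both bonds should be stretched beyond a normal single bond, and both should still be short of severed. Both would be stretched partway, and the forecaster concluded that the transition state would be central.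

The calculation locates a saddle point with a single imaginary frequency of 185i cm-1. How high does it stand? Barriers are counted from the minimum at the reactant end of the path; unless something else is named they are given in free energy (harmonic, 1 atm), in the gas phase, at ωB97M-V/def2-TZVP//B3LYP-D3(BJ)/def2-SVP. The step has a barrier in free energy (harmonic, 1 atm) above the minimum at the reactant end of the path at ωB97M-V/def2-TZVP//B3LYP-D3(BJ)/def2-SVP in the gas phase that comes to 37.6 kcal/mol. The blind forecast of 27.0 kcal/mol for the barrier in free energy (harmonic, 1 atm) above the minimum at the reactant end of the path at ωB97M-V/def2-TZVP//B3LYP-D3(BJ)/def2-SVP in the gas phase lies 10.6 kcal/mol under the calculated value. Beside that barrier stands a 14.8 kcal/mol reaction energy in free energy (harmonic, 1 atm) between the minima at the two ends of the path at ωB97M-V/def2-TZVP//B3LYP-D3(BJ)/def2-SVP in the gas phase.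

How far has each bond stretched at the saddle point? The bond from the bridgehead to the aldehyde-bearing carbon runs from C2-C8 at 1.55 Å at the reactant end of the path to C2-C8 at 2.64 Å at the transition state. The forecast of 2.32 Å for C2-C8 is 0.32 Å shorter than the calculated value. At the other bridgehead, the bond to the ester-bearing carbon runs from C5-C6 at 1.55 Å at the reactant end of the path to C5-C6 at 1.79 Å at the transition state. The forecast of 2.16 Å for C5-C6 is 0.37 Å longer than the calculated value.

The electrons tell the same step from another side. The charges are IAO charges and the bond orders are of Wiberg's kind, in the IAO basis, at B3LYP-D3(BJ)/def2-SVP. For the two breaking bonds, the bond order of C2-C8 at the transition state, 0.19, is smaller than that of C5-C6, 0.60. The ring carbons show a bond order of 1.38 for C2-C1 at the transition state and a bond order of 1.20 for C3-C5, beside a bond order of 1.52 for C1-C3. The carbons of the departing alkyne show a bond order of 2.14 for C6-C8.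

What does the motion across the saddle point look like? The path runs in one stage. C2-C8 makes up 41% of the stretching of the two breaking bonds in the imaginary mode, and C5-C6 makes up 59% of the stretching of the two breaking bonds in the imaginary mode. Along the path C5-C6 lags behind C2-C8.

Where on the path does the saddle point lie? C2-C8 stands at 80% of its change in bond order at the transition state, and C5-C6 stands at 38% of its change in bond order. On average the two breaking bonds stand at 59% of their change in bond order. The blind forecast that the transition state would be central holds: the saddle point is central.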